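In `O=C(C(F)(F)F)/[CH:7]=[S+:9]/[O-:8].C[C:2](C)=[CH:6]CC#N>>C[C:2]1(C)[O:8][S:9][C@@H:7](C(=O)C(F)(F)F)[C@H:6]1CC#N`, C7 carries a hydrogen and a carbonyl group that bears a trifluoromethyl group. A double bond joins C7 to S9, which has a positive formal charge and holds O8, with a negative formal charge. On the other partner, C2 carries two methyl groups, and C6 carries a hydrogen and a cyanomethyl group. The step drawn here, read from left to right, is a 1,3-dipolar cycloaddition of a sulfine (a thiocarbonyl oxide) to an alkene. This sulfine has two forms, and this step starts from the one with the larger group on carbon across from the oxygen; its barrier and reaction energy count from that form alone. Two bonds form, C7-C6 and O8-C2, and they close a ring of five atoms: C2, O8, S9, C7 and C6. C7-S9 and C6-C2 each drop to a single bond. The transition state is endo, with the cyanomethyl group as its reference group, and s-cis at the carbonyl group on C7.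

How high is the barrier at this one saddle point? What becomes of that number when the kind of energy changes, and what becomes of it when the same structures go to other levels of theory?

For the numbers that come next, unless something else is named, barriers are counted from the separated molecules and given in electronic energy, in the gas phase, at ωB97M-V/def2-TZVP//B3LYP-D3(BJ)/def2-SVP. On this basis the step has a barrier of 15.8 kcal/mol at ωB97M-V/def2-TZVP//B3LYP-D3(BJ)/def2-SVP in the gas phase, in electronic energy, above the separated molecules. Vibrations enter by way of the zero-point energy, and the step then has a barrier of 17.2 kcal/mol at ωB97M-V/def2-TZVP//B3LYP-D3(BJ)/def2-SVP in the gas phase, in electronic energy with zero-point energy, above the separated molecules. Thermal terms lead on to a barrier of 16.5 kcal/mol at ωB97M-V/def2-TZVP//B3LYP-D3(BJ)/def2-SVP in the gas phase, in enthalpy, above the separated molecules. At the level of the geometries, the barrier, counted from the separated molecules, moves by 0.7 kcal/mol when enthalpy takes the place of electronic energy at B3LYP-D3(BJ)/def2-SVP in the gas phase: the two values count as about the same.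

The activation quantity that enters the rate constant of transition state theory compares the transition state with the reactants, each in its standard state. With harmonic vibrations, the calculation arrives at a barrier of 32.2 kcal/mol at ωB97M-V/def2-TZVP//B3LYP-D3(BJ)/def2-SVP in the gas phase, in free energy (harmonic, 1 atm), above the separated molecules. The treatment of the low modes brings a barrier of 32.4 kcal/mol at ωB97M-V/def2-TZVP//B3LYP-D3(BJ)/def2-SVP in the gas phase, in free energy (low modes after Grimme, 1 atm), above the separated molecules. A standard state of concentration, with harmonic vibrations again, brings a barrier of 30.3 kcal/mol at ωB97M-V/def2-TZVP//B3LYP-D3(BJ)/def2-SVP in the gas phase, in free energy (harmonic, 1 M), above the separated molecules. The same standard state with the low-mode treatment brings a barrier of 30.5 kcal/mol at ωB97M-V/def2-TZVP//B3LYP-D3(BJ)/def2-SVP in the gas phase, in free energy (low modes after Grimme, 1 M), above the separated molecules. At the level of the geometries, the barrier, counted from the separated molecules, rises by 14.5 kcal/mol when free energy (harmonic, 1 M) takes the place of electronic energy at B3LYP-D3(BJ)/def2-SVP in the gas phase.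

The level of theory is the next thing to vary, with the structures held as they are. One set of structures, the saddle point and the minima on both sides as optimised at B3LYP-D3(BJ)/def2-SVP, gives a barrier in electronic energy above the separated molecules in the gas phase of 2.8 kcal/mol at B3LYP-D3(BJ)/def2-SVP, 8.2 kcal/mol at M06-2X/6-311+G(d,p), 7.4 kcal/mol at M06-2X/6-31G(d), 3.5 kcal/mol at PBE0-D3(BJ)/def2-SVP and 15.8 kcal/mol at ωB97M-V/def2-TZVP. Taken one at a time, going from B3LYP-D3(BJ)/def2-SVP to M06-2X/6-311+G(d,p)//B3LYP-D3(BJ)/def2-SVP, in electronic energy in the gas phase, raises the barrier, counted from the separated molecules, by 5.4 kcal/mol. With the other basis set, going from B3LYP-D3(BJ)/def2-SVP to M06-2X/6-31G(d)//B3LYP-D3(BJ)/def2-SVP, in electronic energy in the gas phase, raises the barrier, counted from the separated molecules, by 4.6 kcal/mol. For the remaining functional, going from B3LYP-D3(BJ)/def2-SVP to PBE0-D3(BJ)/def2-SVP//B3LYP-D3(BJ)/def2-SVP, in electronic energy in the gas phase, moves the barrier, counted from the separated molecules, by 0.7 kcal/mol: the two values count as about the same.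

The path ends at `CC1(C)OS[C@@H](C(=O)C(F)(F)F)[C@H]1CC#N`. The step has a -31.0 kcal/mol reaction energy at ωB97M-V/def2-TZVP//B3LYP-D3(BJ)/def2-SVP in the gas phase, in electronic energy, between the minima at the two ends of the path. It has a -33.6 kcal/mol reaction energy at B3LYP-D3(BJ)/def2-SVP in the gas phase, in electronic energy, between the minima at the two ends of the path.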